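The groups on the reacting atoms come straight off the drawing, `O=[C:7]=[CH2:9].CS[C:1]#[C:3]C>>CS[C:1]1=[C:3](C)[C:7](=O)[CH2:9]1`. As drawn, from left to right, this step is a [2+2] cycloaddition of a ketene with an alkyne to a cyclobutenone. The ketene `[CH2:9]=[C:7]=O` has C7 bonded to oxygen on one side and to C9 on the other, and C9 is a methylene end carrying two hydrogens. The alkyne `C[C:3]#[C:1]SC` has a sulfur on C1, and that sulfur carries a methyl group; C3 carries a methyl group directly. C3 and C1 are joined by the triple bond. On the way to the product `CS[C:1]1=[C:3](C)[C:7](=O)[CH2:9]1`, C9-C1 forms, joining the methylene end to the sulfur-bearing carbon, and C7-C3 forms, joining the carbonyl carbon to the methyl-bearing carbon. C9-C7 drops to a single bond, and C3-C1 goes from triple to double. The drawn product ring has four carbons: C1, C3, C7 and C9. A barrier is counted from the separated molecules; every barrier here is an electronic energy at B3LYP-D3(BJ)/def2-SVP; every structure stays as optimised in the gas phase; a solvent model changes the energy alone. For this step a barrier of 14.7 kcal/mol in the gas phase stands beside one of 9.9 kcal/mol in a conductor-like polarizable continuum model of acetonitrile, a shift of -4.8 kcal/mol with the change of medium. Taking the 80 counted steps of the class together, the median shift of the barrier is -1.7 kcal/mol; eight of ten lie between -3.2 kcal/mol and -0.4 kcal/mol; this step, itself counted, lies below that span. As for a further step of this class, the class's rule gives that step's barrier in the conductor-like model of acetonitrile as the one in the gas phase less 1.7 kcal/mol; the margin that goes with the estimate is 1.5 kcal/mol, the span's greatest distance from the median; that margin is on the change of medium alone; more than half of the median shift is margin here (1.5 kcal/mol of 1.7 kcal/mol): the direction carries to a further step, the size much less so. Worked through for this step, 14.7 kcal/mol less 1.7 kcal/mol equals 13.0 kcal/mol; in the conductor-like model of acetonitrile the calculation finds 9.9 kcal/mol; the two lie 3.1 kcal/mol apart, outside the margin; without the 1.7 kcal/mol of the rule the gap is 4.8 kcal/mol. On the same geometries the more reliable ωB97M-V/def2-TZVP gives this step a gas-phase barrier of 23.3 kcal/mol.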